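Look at the two azides on the board. `CS(=O)(=O)[N:9]=[N+:3]=[N-:4]` carries a methylsulfonyl group on N9, and `C[Si](C)(C)N=[N+]=[N-]` carries a trimethylsilyl group on that same atom. Both meet the same alkyne, `[CH:5]#[C:2]CCOC`, whose ether chain hangs on C2 and whose other end, C5, bears a hydrogen.

What happens when they meet? You can read it off the drawing for the methylsulfonyl member: `CS(=O)(=O)[N:9]=[N+:3]=[N-:4].COCC[C:2]#[CH:5]>>COCC[c:2]1[n:9](S(C)(=O)=O)[n:3][n:4][cH:5]1`. N9-C2 forms and N4-C5 forms, and the trimethylsilyl member is drawn with the same two new bonds. Where, then, does the one change sit? Right on N9, an atom that gains a bond. Everything else in the two drawings is alike.

What would one expect from these structures alone? The forecaster reasoned that the methylsulfonyl group would pull density out of the azide and bring its orbitals down toward those of the alkyne. It thought that the trimethylsilyl group would donate density to N9 and push those orbitals up, away from the alkyne. The forecaster concluded that the methylsulfonyl azide would have the lower barrier, by a clear gap.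

What follows is electronic energy at ωB97M-V/def2-TZVP on geometries from B3LYP-D3(BJ)/def2-SVP in the gas phase, with each barrier counted from the separated molecules, wherever nothing else is named. The blind forecast that the methylsulfonyl member would have the lower barrier holds: the barrier in electronic energy above the separated molecules at ωB97M-V/def2-TZVP//B3LYP-D3(BJ)/def2-SVP in the gas phase for the methylsulfonyl member, 19.1 kcal/mol, is lower than that for the trimethylsilyl member, 23.2 kcal/mol. As for the size of the gap, the blind forecast of 5.0 kcal/mol for the gap by which the methylsulfonyl member would lie below the other, both barriers taken in electronic energy above the separated molecules at ωB97M-V/def2-TZVP//B3LYP-D3(BJ)/def2-SVP in the gas phase, came out 0.9 kcal/mol too large, which counts as a hit. In the calculation, the barrier in electronic energy above the separated molecules at ωB97M-V/def2-TZVP//B3LYP-D3(BJ)/def2-SVP in the gas phase of the methylsulfonyl member lies 4.1 kcal/mol below that of the trimethylsilyl member.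

Now go to the transition states, and first the convention: the charges are IAO charges and the bond orders are of Wiberg's kind, in the IAO basis, at B3LYP-D3(BJ)/def2-SVP. How far has each new bond come there, N9-C2 at the group's own atom and N4-C5 at the other end of the azide? The transition state is early in both members. The two members are about the same in the share of its change in bond order that N9-C2 has made, the share of its change in bond order that N4-C5 has made and the charge on C5, all at the transition state. Compare the two new bonds within one member: N4-C5 and N9-C2 are about equally far along at the transition state of the trimethylsilyl member.

Where does the step end for each member? The reaction energy in electronic energy between the separate, relaxed molecules of the two sides at ωB97M-V/def2-TZVP//B3LYP-D3(BJ)/def2-SVP in the gas phase for the methylsulfonyl member, -66.4 kcal/mol, is higher than that for the trimethylsilyl member, -67.9 kcal/mol.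

What about the reacting atoms themselves? Begin with N9, which holds the group. The charge on N9 at the transition state of the trimethylsilyl member, -0.45 e, is more positive than that at the transition state of the methylsulfonyl member, -0.48 e. Its new partner is C2, and there the charge on C2 at the transition state of the trimethylsilyl member, -0.01 e, is more negative than that at the transition state of the methylsulfonyl member, 0.03 e. Then cross to N4, at the other end of the azide. The charge on N4 at the transition state of the trimethylsilyl member, -0.18 e, is more negative than that at the transition state of the methylsulfonyl member, -0.11 e.

Does the charge on N4 at the transition state go along with the barrier here?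

In this pair the lower barrier in electronic energy above the separated molecules at ωB97M-V/def2-TZVP//B3LYP-D3(BJ)/def2-SVP in the gas phase goes with the less negative charge on N4 at the transition state.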